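`C[CH:6]=[N+:1]=[N-:2].C[C:7]1=[CH:8]C1`

Let us start at the board with the bonds. C6-C7 forms and N2-C8 forms, and these two new bonds join `C[CH:6]=[N+:1]=[N-:2]` to `C[C:7]1=[CH:8]C1` and give `C[C@H:6]1[N:1]=[N:2][C@H:8]2C[C@:7]21C`. C6 is the carbon end of the diazo unit and carries a methyl group; N2 is the terminal nitrogen. C7 is the ring carbon of the cyclopropene that bears a methyl group, and C8 is its neighbour with a hydrogen. C6-N1 drops to a single bond and C7-C8 drops to a single bond. At the saddle point the reacting atoms C6, N1, N2, C8 and C7 close a ring of five atoms.

Now we ask: how high is the barrier of this step? And what do we mean by that word, when one saddle point can be quoted in several ways? We fix a convention before any value goes on the board: unless something else is named, an energy here is an electronic energy at ωB97M-V/def2-TZVP on geometries from B3LYP-D3(BJ)/def2-SVP in the gas phase, and a barrier is counted from the separated molecules.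

In that convention the calculation finds a barrier in electronic energy above the separated molecules at ωB97M-V/def2-TZVP//B3LYP-D3(BJ)/def2-SVP in the gas phase that comes to 10.2 kcal/mol. We walk on from there through the kinds of energy. With the vibrational ground level included we write down a barrier in electronic energy with zero-point energy above the separated molecules at ωB97M-V/def2-TZVP//B3LYP-D3(BJ)/def2-SVP in the gas phase that comes to 11.6 kcal/mol. Next on the board stands a barrier in enthalpy above the separated molecules at ωB97M-V/def2-TZVP//B3LYP-D3(BJ)/def2-SVP in the gas phase that comes to 10.8 kcal/mol. The enthalpy of activation is the difference in enthalpy between the transition state and the starting molecules, with thermal contributions counted on top of the zero-point-corrected energy. What does the free energy do? Going from electronic energy to free energy (harmonic, 1 atm) at B3LYP-D3(BJ)/def2-SVP in the gas phase raises the barrier, counted from the separated molecules, by 14.2 kcal/mol. On our reference level this appears as a barrier in free energy (harmonic, 1 atm) above the separated molecules at ωB97M-V/def2-TZVP//B3LYP-D3(BJ)/def2-SVP in the gas phase that comes to 24.4 kcal/mol. How do the low modes and the standard state enter? Treating both, we obtain a barrier in free energy (low modes after Grimme, 1 M) above the separated molecules at ωB97M-V/def2-TZVP//B3LYP-D3(BJ)/def2-SVP in the gas phase that comes to 22.5 kcal/mol.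

Now we keep the geometries and change the level. Side by side, with the saddle point and the minima on both sides kept as optimised at B3LYP-D3(BJ)/def2-SVP, the barrier in electronic energy above the separated molecules in the gas phase comes to 7.0 kcal/mol at B3LYP-D3(BJ)/def2-SVP, 9.3 kcal/mol at B3LYP-D3(BJ)/def2-TZVP, 6.6 kcal/mol at PBE0-D3(BJ)/def2-SVP, 12.0 kcal/mol at ωB97X-D/def2-TZVP and 10.2 kcal/mol at ωB97M-V/def2-TZVP. Against the level of the geometry, going from B3LYP-D3(BJ)/def2-SVP to B3LYP-D3(BJ)/def2-TZVP//B3LYP-D3(BJ)/def2-SVP, in electronic energy in the gas phase, raises the barrier, counted from the separated molecules, by 2.3 kcal/mol. Changing the functional in the small basis, going from B3LYP-D3(BJ)/def2-SVP to PBE0-D3(BJ)/def2-SVP//B3LYP-D3(BJ)/def2-SVP, in electronic energy in the gas phase, moves the barrier, counted from the separated molecules, by 0.5 kcal/mol, which counts as about the same. For the next one, going from B3LYP-D3(BJ)/def2-SVP to ωB97X-D/def2-TZVP//B3LYP-D3(BJ)/def2-SVP, in electronic energy in the gas phase, raises the barrier, counted from the separated molecules, by 5.0 kcal/mol.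

What remains is the medium. For the first continuum, going from the gas phase to a conductor-like polarizable continuum model of toluene at B3LYP-D3(BJ)/def2-SVP, in electronic energy, moves the barrier, counted from the separated molecules, by 0.2 kcal/mol, which counts as about the same. For the second, going from the gas phase to a conductor-like polarizable continuum model of acetonitrile at B3LYP-D3(BJ)/def2-SVP, in electronic energy, moves the barrier, counted from the separated molecules, by 0.3 kcal/mol, which counts as about the same.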